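`c1cc([C:3]2(c3ccncc3)[N:4]=[N:2][CH2:6][S:8]2)ccn1`

When C6-N2 and N4-C3 break in `c1cc([C:3]2(c3ccncc3)[N:4]=[N:2][CH2:6][S:8]2)ccn1>>c1cc([C-:3](c2ccncc2)[S+:8]=[CH2:6])ccn1.[N:4]#[N:2]`, what becomes of each atom, and which bonds are new on the product side?

The step drawn here, read from left to right, is a loss of dinitrogen from a 2,5-dihydro-1,3,4-thiadiazole to a reactive thiocarbonyl ylide, which goes on to a thiirane in the Barton-Kellogg olefination.

Start with the left side, which holds one neutral molecule, `c1cc([C:3]2(c3ccncc3)[N:4]=[N:2][CH2:6][S:8]2)ccn1`. Its five-membered ring runs C3, N4, N2, C6, S8 and back to C3. Besides its ring partners N4 and S8, C3 carries two pyridine rings, each joined through the ring carbon opposite the pyridine nitrogen. N4 and N2 are linked by a double bond. C6 is a methylene carbon between N2 and S8.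

The two bonds that break are the ones tying the nitrogen pair to carbon: C6-N2 on one side of the ring, N4-C3 on the other. With these gone, N2 and N4 are bonded to each other alone and form a separate molecule, `[N:4]#[N:2]`. N2-N4 rises to a triple bond.

As drawn, the step joins no two atoms that were unbonded in the ring, and the new bonds on the product side are higher orders between old neighbours. The other product, `[CH2:6]=[S+:8][C-:3](c1ccncc1)c1ccncc1`, is an open chain of C6, S8 and C3. C6-S8 rises to a double bond, and C6 is now a methylene end. S8 bears a formal positive charge and C3 a formal negative charge, and C3 holds the two pyridine rings.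

The energies are electronic, in the gas phase; only the level of the energy changes: the geometries are those of B3LYP-D3(BJ)/def2-SVP; reaction energies are differences between the separate, relaxed molecules of the two sides.

The reaction energy of this step is -5.1 kcal/mol at M06-2X/def2-TZVP, -1.0 kcal/mol at ωB97M-V/def2-TZVP: the reaction energy shifts by +4.1 kcal/mol.

For this class (31 counted steps), the median shift is +3.5 kcal/mol and eight of ten fall between +2.2 kcal/mol and +4.1 kcal/mol; this step is among those counted and lies at the upper end of that span.

For a further step of this class, add 3.5 kcal/mol to the value at M06-2X/def2-TZVP, and the result estimates its reaction energy at ωB97M-V/def2-TZVP, usually to within 1.3 kcal/mol, as far as that span reaches from the median; what the margin covers is the shift's spread among the counted steps, not the error of either level.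

Applied to this step, the rule turns -5.1 kcal/mol into -1.6 kcal/mol (plus 3.5 kcal/mol), against -1.0 kcal/mol at ωB97M-V/def2-TZVP; 0.6 kcal/mol apart, inside the margin.

How often such an estimate holds was counted on some computed cases of the class; for further cases it may hold less often.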